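Which bonds have to be made and which are lost between the labelled atoms in `FC(F)(F)[C:6]#[N+:8][O-:4].O=C1C=C(F)C(=O)[CH:2]=[CH:7]1>>O=C1C=C(F)C(=O)[C@H:2]2[C:6](C(F)(F)F)=[N:8][O:4][C@@H:7]12`?

The step drawn here, read from left to right, is a 1,3-dipolar cycloaddition of a nitrile oxide to an alkene.

Two bonds have to be made: C6-C2 and O4-C7. Two pi bonds are lost, one of those in C6-N8 and the one in C2-C7, and no pair of bonded atoms is parted. C6-N8 is drawn triple on the left and double on the right, and C2-C7 drops to a single bond.

Two molecules stand on the left. The nitrile oxide `[O-:4][N+:8]#[C:6]C(F)(F)F` is a chain of C6, N8 and O4, with a formal positive charge on N8 and a formal negative charge on O4. The trifluoromethyl group stands on C6. The second molecule, `O=C1[CH:7]=[CH:2]C(=O)C(F)=C1`, is a fluorinated benzoquinone: a six-membered ring with two carbonyl groups opposite each other and two carbon-carbon double bonds. C2-C7 is the ring double bond with one hydrogen on each of its carbons, and the other ring double bond carries the fluorine. One carbonyl carbon separates C2 from the fluorine-bearing carbon.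

One molecule stands on the right, `O=C1C(F)=CC(=O)[C@@H:7]2[O:4][N:8]=[C:6](C(F)(F)F)[C@H:2]12`. Its new five-membered ring runs through C2, C6, N8, O4 and C7, and it shares C2-C7 with the six-membered ring. The formal charges on N8 and O4 are gone. C2 and C7 have each gone from three bonded neighbours to four, C6 from two to three, and O4 from one to two. C2 and C7 are drawn as stereocentres.

In this class two molecules become one; both reaction energies are differences between the separate, relaxed molecules of the two sides, product side less reactant side; the level is B3LYP-D3(BJ)/def2-SVP in the gas phase, for geometries and harmonic frequencies too.

The electronic reaction energy of this step, -37.5 kcal/mol, becomes -34.3 kcal/mol with zero-point energy: the correction amounts to +3.2 kcal/mol.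

Every vibration keeps some energy even at absolute zero, its zero-point energy; one molecule made from two has more vibrations than the two had together.

Class aside, over 22,029 computed steps in which two molecules become one, none larger than 28 non-hydrogen atoms, the correction has a median of +4.5 kcal/mol, and four in five lie between +3.4 kcal/mol and +5.6 kcal/mol; for a step whose class is not counted, that gives: electronic reaction energy plus 4.5 kcal/mol, margin 1.1 kcal/mol. That margin comes from the classes counted, most of them cycloadditions, and holds less often outside them.

The 1,539 steps counted for this class have their median correction at +3.8 kcal/mol, and four in five of the corrections lie between +3.0 kcal/mol and +4.6 kcal/mol; this step's own correction lies inside that range.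

The class's rule gives a further step's reaction energy with zero-point energy as its electronic reaction energy plus 3.8 kcal/mol, give or take 0.8 kcal/mol, as far as that range reaches from the median; neither margin says how accurate a reaction energy is at this level: each measures the spread of the correction.

This step by the coarser rule: -33.0 kcal/mol, against -34.3 kcal/mol from the calculation, a gap of 1.3 kcal/mol, outside that rule's margin of 1.1 kcal/mol.

Worked with the class's median, -37.5 kcal/mol plus 3.8 kcal/mol comes to -33.7 kcal/mol, 0.6 kcal/mol from the computed -34.3 kcal/mol, inside the class's margin of 0.8 kcal/mol; of the two the class's rule lands nearer. With the geometries unchanged, a better level, ωB97M-V/def2-TZVP, gives this step an electronic reaction energy of -44.8 kcal/mol.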